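The forecaster could see the structures, the bonds that change, the level and the medium. It could see no number from the calculation. I begin where it began, with the drawing. The reaction is `c1ccc([C@H:5]2[CH:9]=[C:4](c3ccco3)[CH2:3][N:6]=[N:1]2)cc1>>c1ccc(/[CH:5]=[CH:9]\[C:4](c2ccco2)=[CH2:3])cc1.[N:6]#[N:1]`. As drawn, from left to right, this step is a retro-Diels-Alder loss of dinitrogen from a 3,6-dihydropyridazine to a diene.

I fix the ring now. It has six atoms: C5, C9, C4, C3, N6 and N1. C5 carries the phenyl group. C4 carries the furyl group. C3 is a methylene. C9 and C4 share the ring's carbon-carbon double bond. N1 and N6 share the nitrogen-nitrogen double bond. Two bonds break: C3-N6 and C5-N1. No new bond forms as drawn. C3-C4 rises to a double bond. C9-C5 rises to a double bond. C4-C9 drops to a single bond. N1-N6 becomes the triple bond of dinitrogen. That is the full bond count, and I commit to it.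

Now I retell the forecaster's reasoning. The forecaster reasoned that dinitrogen and a conjugated diene would make the step strongly exothermic. It reasoned that the transition state should therefore come early. The forecaster thought the phenyl group on C5 would give the breaking C5-N1 bond benzylic help. It expected C5-N1 to be the more stretched bond at the transition state. It expected C3-N6 to stay shorter, since C3 is a bare methylene with no such help. The forecaster judged that the conjugating aryl groups should bring the barrier down by stabilizing the developing diene.

I put that aside and turn to the calculation. How many stages does the path have? Along the path the bonds change in one stage.

How high is the climb? I need the terms of the count before any energy. The level is ωB97M-V/def2-TZVP//B3LYP-D3(BJ)/def2-SVP in the gas phase and the energies are given in electronic energy, unless something else is named; a barrier is counted from the minimum at the reactant end of the path. I line up the methods one after another, and the home level comes at the end. On the geometries optimised at B3LYP-D3(BJ)/def2-SVP, the saddle point's and those of the minima on both sides, the barrier in electronic energy above the minimum at the reactant end of the path in the gas phase comes to 9.2 kcal/mol at B3LYP-D3(BJ)/def2-SVP, 9.1 kcal/mol at B3LYP/6-31G(d), 8.5 kcal/mol at B3LYP-D3(BJ)/6-31G(d), 14.3 kcal/mol at ωB97X-D/def2-TZVP and 14.0 kcal/mol at ωB97M-V/def2-TZVP. The blind forecast of 29.0 kcal/mol for the barrier in electronic energy above the minimum at the reactant end of the path at ωB97M-V/def2-TZVP//B3LYP-D3(BJ)/def2-SVP in the gas phase lies 15.0 kcal/mol over the calculated value.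

I look at the other end of the path. In the calculation the step closes with a reaction energy in electronic energy between the minima at the two ends of the path at ωB97M-V/def2-TZVP//B3LYP-D3(BJ)/def2-SVP in the gas phase that comes to -37.8 kcal/mol.

Now the geometry, one breaking bond at a time. I start with C3-N6. The computed path has C3-N6 at 1.49 Å at the reactant end of the path and then C3-N6 at 1.68 Å at the transition state. The forecast of 1.95 Å for C3-N6 is 0.27 Å longer than the calculated value.

Then comes the bond at the carbon with the phenyl group. The optimised structures have C5-N1 at 1.53 Å at the reactant end of the path and then C5-N1 at 2.01 Å at the transition state. The forecast of 2.20 Å for C5-N1 is 0.19 Å longer than the calculated value.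

Lengths are one measure. I want bond orders and charges as well. Charges are IAO charges and bond orders are Wiberg bond orders in the IAO basis, at B3LYP-D3(BJ)/def2-SVP. At the saddle point the two breaking bonds show a C3-N6 bond order of 0.70 at the transition state and a C5-N1 bond order of 0.47. The bond order of C3-N6 at the transition state, 0.70, is larger than that of C5-N1, 0.47.

I move to the carbon frame. The saddle point has a C3-C4 bond order of 1.16 at the transition state, a C9-C5 bond order of 1.30 and a C4-C9 bond order of 1.50. The nitrogen pair shows an N1-N6 bond order of 2.34.

Charges come atom by atom, each from one end of the comparison to the other. The methylene carbon has -0.19 e on C3 at the reactant end of the path and then -0.19 e on C3 at the transition state. The phenyl-bearing carbon has -0.06 e on C5 at the reactant end of the path and then -0.10 e on C5 at the transition state. One nitrogen has -0.10 e on N1 at the reactant end of the path and then -0.08 e on N1 at the transition state. The other has -0.09 e on N6 at the reactant end of the path and then -0.04 e on N6 at the transition state.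

One question remains: where on the path does the saddle point sit? C3-N6 stands at 28% of its change in bond order. C5-N1 stands at 49% of its change in bond order. The two breaking bonds have made 38% of their change in bond order on average. Across the two bonds the calculation has a synchronicity of 0.72 at the transition state. The blind forecast that the transition state would be early holds: the saddle point is early.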